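`CC(C)C/[C:5]([CH-:1][N+:8]#[C:9]C)=[N:4]\C`

C9-N4 has to be made, nothing has to be broken outright, and C9-N8, C5-N4 and C1-C5 all have to change in this reaction: `CC(C)C/[C:5]([CH-:1][N+:8]#[C:9]C)=[N:4]\C>>CC(C)C[c:5]1[cH:1][n:8][c:9](C)[n:4]1C`. As drawn, from left to right, this step is a ring closure of a C-imidoyl nitrile ylide to an imidazole.

The reactant is an open chain of five heavy atoms, running C9, N8, C1, C5, N4, with a substituent at each end and one in the middle. C9 carries a methyl group and is joined to N8 by a triple bond, drawn with a formal plus charge on N8. C1 comes next along the chain: it carries one hydrogen and the formal minus charge, and it is bonded to N8 and to C5. C5 carries the isobutyl group and is joined to N4 by a drawn double bond. N4 closes the chain and carries a methyl group of its own. So the two ends of the chain are C9, the carbon of the triple bond, and N4, the nitrogen of the double bond.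

C9-N4 is the new bond: it joins those two ends, and a five-membered ring closes. C1-C5, a single bond as drawn in the reactant, gains double-bond character. C9-N8 and C5-N4, a triple and a double bond as drawn, become bonds of the ring. In the imidazole, C9 and N4 keep their methyl groups, C5 keeps the isobutyl group, C1 keeps its hydrogen, and the formal charges are gone.

Barriers from the reactant at its lowest located minimum, in electronic energy, in the gas phase, on geometries optimised at B3LYP-D3(BJ)/def2-SVP. Between B3LYP/def2-SVP and B3LYP-D3(BJ)/def2-SVP this step's barrier moves by 0.0 kcal/mol: from 2.6 kcal/mol to 2.6 kcal/mol. Eight of ten of the 42 steps of its class computed alike show a move between -1.2 kcal/mol and 0.0 kcal/mol, with a median of -0.9 kcal/mol: this step lies at the upper edge of that span. The barrier at B3LYP/def2-SVP with the class's median added came within 0.9 kcal/mol of the barrier at B3LYP-D3(BJ)/def2-SVP in eight of ten or more of these steps: allow for as much on a next step of the class. On this step itself 2.6 kcal/mol with the median added gives 1.7 kcal/mol, 0.9 kcal/mol from the 2.6 kcal/mol at B3LYP-D3(BJ)/def2-SVP: within that allowance; with nothing added the two barriers lie 0.0 kcal/mol apart; this step is itself among the 42 steps counted.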